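We start from the left of the drawing, `COC(OC)[C@H:7]1[O:6][O:8][O:1][CH2:5]1>>[O+:1]([O-:8])=[CH2:5].COC(OC)[CH:7]=[O:6]`. The reactant is a five-membered ring of three oxygens in a row and two carbons, and one ring carbon carries a dimethoxymethyl group. On the right stand a carbonyl oxide and an aldehyde that keeps the dimethoxymethyl group. Two ring bonds break: C5-C7 and O8-O6. In the calculation, where the path ends, the product molecules lie side by side in one complex.

The IAO charges on the labelled atoms, at B3LYP-D3(BJ)/def2-SVP, in e, each at the reactant end of the path, at the transition state and at the product end: C5 -0.05, -0.03, 0.03; O1 -0.19, 0.02, 0.06; O8 -0.05, -0.23, -0.45; O6 -0.23, -0.37, -0.37; C7 0.06, 0.13, 0.28.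

O8 is the middle oxygen of the three-oxygen chain, and in the carbonyl oxide it is drawn as the terminal oxygen with the negative formal charge; among the labelled atoms O8 has become more negative by 0.18 e on the way to the transition state, more than any other. O1 is the ring oxygen between O8 and the methylene carbon C5, drawn with the positive formal charge in the carbonyl oxide; on the way to the transition state O1 has become more positive by 0.21 e: the largest such shift among the labelled atoms. O1 sits next to the O8-O6 bond, joined to its O8 end.

Once more in the order reactant end of the path, transition state, product end, the bonds that change have these Wiberg orders (IAO basis, at B3LYP-D3(BJ)/def2-SVP): C5-C7 0.96, 0.48, 0.00; O8-O6 0.94, 0.31, 0.00; C5-O1 0.97, 1.22, 1.58; O6-C7 0.95, 1.50, 1.94.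

O8-O6 is an oxygen-oxygen bond of the ring, and C5-C7 is the ring's only carbon-carbon bond, joining the methylene carbon to the carbon that carries the dimethoxymethyl group; of the bonds that form or break, O8-O6, which breaks, has come furthest at the transition state, 68% of its change in bond order, and C5-C7, which breaks, least, 50%. A synchronicity of 1 would mean that the bonds that form or break (C5-C7 and O8-O6) have all gone through the same share of their change in bond order at the transition state; it is 0.85, and the bonds that only change their order are not counted in it. The transition state has a single imaginary frequency of 409i cm-1; of the stretching of the two breaking bonds in that mode C5-C7 makes up the largest share, 83%.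

For opening the ring at C5-C7 and O8-O6 we have, as computed, a barrier of 26.6 kcal/mol in electronic energy above the reactant at its lowest located minimum at ωB97M-V/def2-TZVP//B3LYP-D3(BJ)/def2-SVP in the gas phase. ωB97M-V/def2-TZVP puts the barriers of this class too high, and here B3LYP-D3(BJ)/def2-SVP happens to be the better guide: in the gas phase it gives this step an electronic barrier of 17.1 kcal/mol above the reactant at its lowest located minimum.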